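`O=c1o[cH:1][cH:6][cH:3][c:5]1F.OC[C:7]#[CH:8]`

Look at the two molecules first. In the pyrone, C1 carries the ring oxygen, while C5 carries a fluorine and sits next to the carbonyl carbon. In the alkyne, C7 bears the hydroxymethyl group and C8 bears only a hydrogen. You can see the whole step here: `O=c1o[cH:1][cH:6][cH:3][c:5]1F.OC[C:7]#[CH:8]>>O=C1O[C@H:1]2[CH:6]=[CH:3][C@:5]1(F)[C:7](CO)=[CH:8]2`. As drawn, from left to right, this step is a Diels-Alder reaction of a 2-pyrone with an alkyne. Which bonds change? Two bonds form, C5-C7 and C1-C8, and C3-C6 rises to a double bond, while C7-C8 drops from a triple to a double bond and C1-C6 and C3-C5 drop to single bonds.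

How high should the climb be, going by the structures alone? The forecaster reasoned that the pyrone would be a lazy diene. It thought that some ring delocalization would be spent once C1 and C5 lost their planar character. To the forecaster the alkyne would be a poor partner too, with a short triple bond and only a weakly withdrawing hydroxymethyl group. It concluded that this pair should need more than an ordinary diene with a good alkene.

And where should the step end? The forecaster expected a downhill drive from trading pi bonds for two new carbon-carbon single bonds. It thought that the lost ring delocalization and the bridged lactone would spend part of that drive.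

Now turn to the calculation. The level is ωB97M-V/def2-TZVP//B3LYP-D3(BJ)/def2-SVP in the gas phase and the energies are given in electronic energy, unless something else is named; a barrier is counted from the separated molecules. For this saddle point, the calculation finds a barrier in electronic energy above the separated molecules at ωB97M-V/def2-TZVP//B3LYP-D3(BJ)/def2-SVP in the gas phase that comes to 19.7 kcal/mol. The blind forecast of 27.0 kcal/mol for the barrier in electronic energy above the separated molecules at ωB97M-V/def2-TZVP//B3LYP-D3(BJ)/def2-SVP in the gas phase came out 7.3 kcal/mol too high.

What happens when you change the functional? Keeping the structures of the saddle point and of the minima on both sides as B3LYP-D3(BJ)/def2-SVP gave them, the barrier in electronic energy above the separated molecules in the gas phase is 14.9 kcal/mol at B3LYP-D3(BJ)/def2-SVP, 19.8 kcal/mol at M06-2X/def2-TZVP, 15.6 kcal/mol at PBE0-D3(BJ)/def2-TZVP and 19.7 kcal/mol at ωB97M-V/def2-TZVP. How far do the numbers move against the level that supplied the geometries? In electronic energy in the gas phase, the change from B3LYP-D3(BJ)/def2-SVP to M06-2X/def2-TZVP//B3LYP-D3(BJ)/def2-SVP raises the barrier, counted from the separated molecules, by 4.9 kcal/mol. And for the other comparison? In electronic energy in the gas phase, the change from B3LYP-D3(BJ)/def2-SVP to PBE0-D3(BJ)/def2-TZVP//B3LYP-D3(BJ)/def2-SVP moves the barrier, counted from the separated molecules, by 0.7 kcal/mol, which counts as about the same.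

Where does it all lead? The path ends with a -34.0 kcal/mol reaction energy in electronic energy between the minima at the two ends of the path at ωB97M-V/def2-TZVP//B3LYP-D3(BJ)/def2-SVP in the gas phase. The geometry's own level gives a -29.2 kcal/mol reaction energy in electronic energy between the minima at the two ends of the path at B3LYP-D3(BJ)/def2-SVP in the gas phase. You can also quote a -42.6 kcal/mol reaction energy in electronic energy between the separate, relaxed molecules of the two sides at ωB97M-V/def2-TZVP//B3LYP-D3(BJ)/def2-SVP in the gas phase. The blind forecast of -26.0 kcal/mol for the reaction energy in electronic energy between the separate, relaxed molecules of the two sides at ωB97M-V/def2-TZVP//B3LYP-D3(BJ)/def2-SVP in the gas phase came out 16.6 kcal/mol too high.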